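In `FC(F)(F)[C:10]#[N+:5][CH-:8][C:7]1=[C:1]([CH3:9])CCCC1>>FC(F)(F)/[CH:10]=[N:5]/[CH:8]=[C:7]1/CCCC[C:1]1=[CH2:9]` the bonds to account for are H9-C10, which forms, and H9-C9, which breaks. The step drawn here, read from left to right, is a [1,6] shift of hydrogen from a methyl group, cis to the dipole on the far carbon of the vinyl group, to the nitrile carbon of a C-vinyl nitrile ylide, giving a 2-azatriene. The reactant, `[CH3:9][C:1]1=[C:7]([CH-:8][N+:5]#[C:10]C(F)(F)F)CCCC1`, is neutral overall, with a formal plus charge on N5 and a formal minus charge on C8. Its six-membered carbon ring holds the double bond between C1 and C7. C1 carries the methyl group, whose carbon is C9 and whose hydrogens include H9. C7 carries the open chain, which starts at C8, a carbon with one hydrogen, and runs on to N5. N5 has a triple bond to C10, and C10 bears a trifluoromethyl group and no hydrogen. C9 and C10 are linked through C1, C7, C8 and N5. C9-C1 rises to a double bond, C7-C8 rises to a double bond, and C1-C7 drops to a single bond. The link between N5 and C10 goes from triple to double. What is new in the product, `[CH2:9]=[C:1]1CCCC/[C:7]1=[CH:8]/[N:5]=[CH:10]/C(F)(F)F`: a methylene end on C1, a ring-to-chain double bond at C7, the former H9 on C10 beside the trifluoromethyl group, and no formal charge on N5 or C8. On geometries from B3LYP-D3(BJ)/def2-SVP throughout: electronic energies in the gas phase, with barriers from the reactant at its lowest located minimum. This step's barrier is 19.9 kcal/mol at M06-2X/def2-TZVP and 19.1 kcal/mol at ωB97M-V/def2-TZVP: it moves by -0.8 kcal/mol. In its class the 166 steps computed alike have a median move of -1.0 kcal/mol; eight of ten moves range from -1.5 kcal/mol to -0.7 kcal/mol: this step lies inside that span. For a next step computed alike expect the barrier at ωB97M-V/def2-TZVP within 0.5 kcal/mol of its barrier at M06-2X/def2-TZVP plus the class's median: eight of ten or more of the steps counted came within the allowance. With nothing added this step's barriers at M06-2X/def2-TZVP and at ωB97M-V/def2-TZVP lie 0.8 kcal/mol apart; with the median added the sum reads 18.9 kcal/mol and misses by 0.2 kcal/mol: within the allowance. The 166 steps counted include this step.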